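`C[N:6]=[N+:1]=[N-:8].C[C:4]#[C:2]c1ccco1`

Notes for later, kept to what the structures and the calculation say. Start with the ring of five atoms in which the bonds change, N6, N1, N8, C4 and C2, all marked in the reaction as drawn: `C[N:6]=[N+:1]=[N-:8].C[C:4]#[C:2]c1ccco1>>C[n:6]1[n:1][n:8][c:4](C)[c:2]1-c1ccco1`.

The step drawn here, read from left to right, is a 1,3-dipolar cycloaddition of an azide to an alkyne.

Read the partners one at a time. In `C[N:6]=[N+:1]=[N-:8]` the three nitrogens form a chain: N6 carries the methyl group, N1 is the middle atom with a formal positive charge, and N8 at the other end has a formal negative charge. In `C[C:4]#[C:2]c1ccco1`, C4 and C2 are the two carbons of the triple bond: C4 bears a methyl group and C2 bears the furan ring. On the right stands `C[n:6]1[n:1][n:8][c:4](C)[c:2]1-c1ccco1`, where the same atoms close up in the sequence N6, N1, N8, C4, C2 and back to N6. N6 keeps its methyl group, C4 keeps its methyl group, and the furan ring stays on C2, which now lies between N6 and C4 in the new ring.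

Two bonds form: N6-C2 and N8-C4. The nitrogen with the methyl group goes to the carbon with the furan ring, and the end nitrogen goes to the carbon with the methyl group. The atoms of N6-N1, N1-N8 and C2-C4 stay bonded in the drawn product, all inside the new ring.

Conventions for the numbers below: energies are given in electronic energy at B3LYP-D3(BJ)/def2-SVP in the gas phase and a barrier is counted from the complex of the two partners, unless something else is named. Charges are IAO charges and bond orders are Wiberg bond orders in the IAO basis.

Now along the path, from the reactant end. The atoms to watch are N6 with C2 and N8 with C4, the pairs that end up bonded. Once 1% of the stretch of the path in which the bonds change lies behind, the electronic energy at B3LYP-D3(BJ)/def2-SVP in the gas phase has come to 14.3 kcal/mol above the complex of the two partners; N6-C2 measures 2.48 Å (bond order 0.07), N8-C4 measures 2.53 Å (0.07).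

The next thing to locate is the top of the climb. Where does the transition state lie? The transition state is reached at 30% of the stretch of the path in which the bonds change. How high does it stand? The calculation finds a barrier that comes to 20.7 kcal/mol in electronic energy above the complex of the two partners at B3LYP-D3(BJ)/def2-SVP in the gas phase. Beside it stands a barrier that comes to 24.9 kcal/mol in electronic energy above the complex of the two partners at ωB97M-V/def2-TZVP//B3LYP-D3(BJ)/def2-SVP in the gas phase.

How far have the bond changes come at that transition state? Judged by how far the bond changes have come at the transition state, 21% on average (under 40% early, over 60% late), the transition state is early; the per cent of the stretch says where it lies on the way, which is another measure. The path has a single stage.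

Back to N6-C2 and N8-C4, the two new bonds. Once 76% of the stretch of the path in which the bonds change lies behind, the electronic energy at B3LYP-D3(BJ)/def2-SVP in the gas phase has come to 17.8 kcal/mol below the complex of the two partners; N6-C2 measures 1.77 Å (bond order 0.86), N8-C4 measures 1.54 Å (1.05).

The point at 76% of that stretch is not the path's end: its energy stands 50.6 kcal/mol above the minimum at the product end of the path. The step as a whole has a -68.4 kcal/mol reaction energy in electronic energy between the minima at the two ends of the path at B3LYP-D3(BJ)/def2-SVP in the gas phase.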